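Question: which numbers can be quoted as the barrier of the step below, and how do they differ?

In `[C@H]1([C:3]([O-:7])=O)[C@@H](C(=O)Nc2cc(cc(Cl)c2)Cl)C1(C)C.[CH3:5][Br:6]>>c1c(NC(=O)[C@H]2C([C@H]2[C:3]([O:7][CH3:5])=O)(C)C)cc(Cl)cc1Cl.[Br-:6]`, O7 is a carboxylate oxygen on C3 and carries the formal negative charge, while C5 is a methyl carbon bonded to Br6. The ring in the substrate has three carbon atoms: one bears the carboxylate, one bears two methyl groups, and the third bears an amide whose nitrogen carries a dichlorophenyl ring. Between the two sides of the reaction, O7-C5 forms and C5-Br6 breaks, and Br6 leaves as bromide. The step is an SN2 attack on an alkyl halide by a carboxylate.

How high is the saddle point of this step, in which kind of energy, and counted from where? For all that comes, barriers start from the isolated molecules, as gas-phase electronic energy, if nothing else is said. The origin of both energies and geometries is OrbMol v2, which is a neural network potential.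

Begin with the bare electronic energy. For this step the calculation shows a barrier of 6.7 kcal/mol in electronic energy above the isolated molecules. The path was traced from one starting conformer.

What becomes of that figure in free energy, with low modes treated after Grimme? That treatment counts each vibration as something between an oscillator and a free rotor, closer to the rotor the softer the vibration. In this kind of energy this step has a barrier of 19.0 kcal/mol in free energy (low modes treated after Grimme, 1 atm and 298 K) above the separated molecules. On the scale of free energy, the barrier from the isolated molecules stands 12.3 kcal/mol higher than in electronic energy.

There remains the reference. The substrate and the bromomethane are two partners, so the count has a second possible zero: what does the same saddle point give from there? The electronic figure is a barrier of 16.0 kcal/mol in electronic energy above the partners' complex. The electronic barrier is 9.3 kcal/mol higher from the two partners' complex than from the separate molecules. In free energy, the same saddle point has a barrier of 17.7 kcal/mol in free energy above the complex of both partners. The potential was trained to match ωB97M-V with def2-TZVPD.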